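`C/[N+:1]([CH2-:2])=[CH:5]/C#N.CC(=O)N[CH:7]=[CH2:3]`

The bonds to find are C5-C7 and C2-C3, both absent from the two molecules on the left of `C/[N+:1]([CH2-:2])=[CH:5]/C#N.CC(=O)N[CH:7]=[CH2:3]>>CC(=O)N[C@H:7]1[C@H:5](C#N)[N:1](C)[CH2:2][CH2:3]1`.

As drawn, from left to right, this step is a 1,3-dipolar cycloaddition of an azomethine ylide to an alkene.

What is the dipole? It is a chain of three atoms: C2, N1 and C5. N1 carries the formal positive charge and a methyl group. C2 is a methylene end with the formal negative charge. C5 is joined to N1 by a double bond and carries one hydrogen and the cyano group.

What is the alkene? Its two carbons are C7 and C3. C7 carries one hydrogen and the acetamido group, attached through its nitrogen, and C3 is a methylene end.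

What do the new bonds join? C5-C7 is a new bond between the carbon with the cyano group and the carbon with the acetamido group. C2-C3 is a new bond between the two methylene ends.

What is gone? C7-C3 drops to a single bond, and the link between N1 and C5 is drawn single on the product side. The formal charges on N1 and C2 are gone as well.

What is the product? It is a neutral, saturated ring of five atoms: N1, C2, C3, C7 and C5. Both C5 and C7 are drawn as stereocentres.

All energies are electronic energies in the gas phase; one set of geometries, optimised at B3LYP-D3(BJ)/def2-SVP, serves both levels; each reaction energy is taken between the separate, relaxed molecules of the two sides.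

From B3LYP-D3(BJ)/def2-SVP to ωB97M-V/def2-TZVP this step's reaction energy goes from -54.2 kcal/mol to -61.6 kcal/mol; that is a shift of -7.4 kcal/mol.

For this class (449 counted steps), the same change of level shifts the reaction energy by -6.9 kcal/mol in the median, by -8.5 kcal/mol to -5.0 kcal/mol in eight of ten; among those counted, this step lies inside that span.

With a further step of this class in hand, the reaction energy at ωB97M-V/def2-TZVP is estimated as the one at B3LYP-D3(BJ)/def2-SVP less 6.9 kcal/mol, allowing 1.9 kcal/mol (how far the span above reaches from its median); that margin is on the change of level alone.

Worked on this step, -54.2 kcal/mol less 6.9 kcal/mol makes -61.1 kcal/mol, where ωB97M-V/def2-TZVP gives -61.6 kcal/mol, a gap of 0.5 kcal/mol, inside the margin.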